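The drawn reaction is the place to begin: `[nH:9]1c(-c2ccc(OC)cc2OC)cc(-c2ccc(c(O)c2)O)c[c:1]1=[O:8].C[OH:4]>>Oc1ccc(cc1O)-c1cc(-c2ccc(cc2OC)OC)[n:9][c:1](c1)[OH:8].C[OH:4]`. On the left, N9 of the ring carries H9, C1 beside it carries the carbonyl oxygen O8, and O4 of the methanol carries H4. On the right, the former H4 sits on O8, the former H9 sits on O4, and N9 carries no hydrogen. The ring also bears two aryl groups, one with two methoxy groups and one with two hydroxyl groups. O8-H4 and H9-O4 form, while N9-H9 and H4-O4 break.

The drawing shows a proton shift from a nitrogen to the oxygen of the carbonyl group beside it, with methanol carrying the proton.

What has to be known? Two things: how high the climb is, and where the moving protons stand at the saddle point. The drawing settles neither, but a forecast can be tried. The forecaster had the drawings, the changing bonds, the method and what was asked, and no number. The forecaster pictured methanol bridging N9 and O8 in one cyclic array. It reasoned that this relay would spare the step the cost of a direct shift. The forecaster expected the contacts between the partners to become partly covalent shared protons at an electronic price. It reasoned that two moving protons would lose zero-point energy at the saddle point. That loss should bring the free energy barrier below the electronic one. The forecaster judged the carbonyl oxygen the strongest base in the array and methanol a poor proton acceptor. It expected H4 to stand close to O8 in the transition structure, with a short bond. H9 should stay shared between N9 and O4, with a longer forming bond.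

Those are expectations, and numbers must test them.

The source of both energies and geometries is OrbMol v2, a neural network potential. The potential stands in for ωB97M-V/def2-TZVPD. Each electronic energy includes a correction from a small network taught on related steps at the potential's target DFT level.

Before any height is named, the terms must be clear: energies are gas-phase free energy (low modes treated after Grimme, at 298 K and 1 atm), counted from the complex of the two partners.

How high, then, is the climb? The step faces a barrier of 11.0 kcal/mol, and the blind forecast of 12.0 kcal/mol for the barrier was 1.0 kcal/mol too high. What of the two sides of the equation? Here the calculation finds a 1.8 kcal/mol reaction energy from one end of the path to the other, with the products together as one complex. The barrier starts from one arrangement and conformer of the partners, and a lower one may exist.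

Now the geometry, beginning with the two bonds that break. The optimised structures have N9-H9 at 1.02 Å in the path's first minimum and H4-O4 at 0.98 Å at the path's start. Next to them stand N9-H9 at 1.25 Å at the transition state and H4-O4 at 1.25 Å in the transition state. What do the two bonds that form come to on the other side? The answer is O8-H4 at 0.98 Å at the product end and H9-O4 at 0.98 Å at the path's product end.

A second measure of these bonds comes in here: GFN2-xTB provided the bond orders, of Wiberg's kind. The two bonds that break show N9-H9 with a bond order of 0.46 at the transition state and H4-O4 with a bond order of 0.37. The two bonds that form show O8-H4 with a bond order of 0.47 and H9-O4 with a bond order of 0.41. Beside them stands C1-O8 with a bond order of 1.30.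

That leaves the two distances at the heart of the forecast. How long is the bond from the carbonyl oxygen to H4? The optimised structure shows O8-H4 measuring 1.18 Å at the saddle point. The forecast of 1.13 Å for O8-H4 came out 0.05 Å too short. And the bond from O4 to H9? Next comes H9-O4 at 1.25 Å at the saddle point. The forecast of 1.23 Å for H9-O4 ended up 0.02 Å too short. The thermal terms come from the uncorrected potential.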